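`Fc1ccc([C@@H:9]([CH:3]=[CH2:2])[O:4][C:7]#[N:5])cc1`

The question asks which bonds change in the step drawn below and how its barrier stands among the steps of its class. C9 of the reactant `Fc1ccc([C@@H:9]([CH:3]=[CH2:2])[O:4][C:7]#[N:5])cc1` carries a phenyl ring with fluorine at the para position, one hydrogen, the oxygen O4 and the vinyl group made up of C3 and C2. These four different groups make C9 a stereocentre as drawn. O4 links C9 to the cyano group, in which C7 is triply bonded to N5. C3 bears one hydrogen, and C2 is the methylene end of the vinyl group, with two hydrogens. No atom of the aromatic ring carries a label, and the ring's own bonds stay as drawn. The whole reaction is `Fc1ccc([C@@H:9]([CH:3]=[CH2:2])[O:4][C:7]#[N:5])cc1>>Fc1ccc(/[CH:9]=[CH:3]\[CH2:2][N:5]=[C:7]=[O:4])cc1`. The step drawn here, read from left to right, is a [3,3]-sigmatropic rearrangement of an allylic cyanate or thiocyanate to an isocyanate or isothiocyanate.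

One bond forms, one breaks, and four others change their order. N5-C2 forms between the nitrogen of the cyano group and the methylene end of the vinyl group. O4-C9 breaks, which takes the oxygen off the carbon bearing the aromatic ring. Within the former cyano group, N5-C7 drops from a triple to a double bond and C7-O4 rises to a double bond. Within the former allyl unit, C3-C2 drops to a single bond and C9-C3 rises to a double bond. At the saddle point the reacting atoms form a ring of six atoms: C2, C3, C9, O4, C7 and N5, going round it. The product `Fc1ccc(/[CH:9]=[CH:3]\[CH2:2][N:5]=[C:7]=[O:4])cc1` bears an isocyanate group on C2, and C7 now holds N5 and O4 through two double bonds. C9 now carries the aromatic ring, one hydrogen and a double bond to C3, and is no longer a stereocentre; the aromatic ring and C2 stand cis across that double bond as drawn.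

Counted from the reactant at its lowest located minimum: electronic energies, gas phase, geometries from B3LYP-D3(BJ)/def2-SVP throughout. From B3LYP-D3(BJ)/def2-SVP to B3LYP-D3(BJ)/def2-TZVP this step's barrier goes from 12.5 kcal/mol to 10.2 kcal/mol: by -2.3 kcal/mol. In its class, 165 steps computed alike, the same change comes to -2.1 kcal/mol in the median and to between -2.6 kcal/mol and -0.8 kcal/mol in eight of ten: this step lies inside that span. The barrier at B3LYP-D3(BJ)/def2-SVP with the class's median added came within 1.3 kcal/mol of the barrier at B3LYP-D3(BJ)/def2-TZVP in eight of ten or more of these steps: allow for as much on a next step of the class. On this step itself 12.5 kcal/mol with the median added gives 10.4 kcal/mol, 0.2 kcal/mol from the 10.2 kcal/mol at B3LYP-D3(BJ)/def2-TZVP: within that allowance; without the median added the miss is 2.3 kcal/mol; this step is itself among the 165 steps counted. On the same geometries the more reliable ωB97M-V/def2-TZVP gives this step a barrier of 18.5 kcal/mol.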